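In `C[C@@:8]1([CH:1]=O)[CH:3]=[CH:7][CH:2]=[C:6]1c1ccccc1` the saturated ring carbon C8 carries a methyl group and a formyl group, whose carbon is C1. The ring has five members and two double bonds, drawn at C3-C7 and C2-C6. C8 has two ring neighbours. C3 bears only a hydrogen, and C6 bears the phenyl group.

Where can the formyl group go? It can leave C8 for either neighbour, and each move has its own name and its own drawing.

The shift away from the group is `C[C@@:8]1([CH:1]=O)[CH:3]=[CH:7][CH:2]=[C:6]1c1ccccc1>>C[C:8]1=[C:6](c2ccccc2)[CH:2]=[CH:7][C@H:3]1[CH:1]=O`. Here C1-C3 forms and C1-C8 breaks. C8-C6 and C7-C2 each rise to a double bond, while C3-C7 and C2-C6 each drop to a single bond.

The shift onto the substituted carbon is `C[C@@:8]1([CH:1]=O)[CH:3]=[CH:7][CH:2]=[C:6]1c1ccccc1>>C[C:8]1=[CH:3][CH:7]=[CH:2][C@:6]1(c1ccccc1)[CH:1]=O`. Here C1-C6 forms and C1-C8 breaks. C8-C3 and C2-C7 each rise to a double bond, while C6-C2 and C7-C3 each drop to a single bond.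

What should tell the two apart? The forecaster reasoned that the surroundings of the receiving carbon would decide the ranking. A shift onto C3 would put the formyl carbon on a carbon bearing only a hydrogen, and it would leave the phenyl group conjugated with the new diene. A shift onto C6 would force C1 into contact with the phenyl group, and the phenyl group would have to twist out of the ring plane. C6 would then bear both phenyl and formyl, and the phenyl group would lose its conjugation with the diene. The forecaster reasoned that this transition state would already carry much of that burden. The forecaster expected that the shift onto C3 would have the lower barrier, and it guessed a definite gap to the shift onto C6.

What follows is electronic energy at ωB97M-V/def2-TZVP on geometries from B3LYP-D3(BJ)/def2-SVP in the gas phase, with each barrier counted from the reactant at its lowest located minimum, wherever nothing else is named. On the ranking of the two barriers, the blind forecast that the shift away from the group path would have the lower barrier holds: the barrier in electronic energy above the reactant at its lowest located minimum at ωB97M-V/def2-TZVP//B3LYP-D3(BJ)/def2-SVP in the gas phase on the shift onto the substituted carbon path, 17.2 kcal/mol, is higher than that on the shift away from the group path, 15.3 kcal/mol. The blind forecast of 3.0 kcal/mol for the gap by which the shift away from the group path would lie below the other, both barriers taken in electronic energy above the reactant at its lowest located minimum at ωB97M-V/def2-TZVP//B3LYP-D3(BJ)/def2-SVP in the gas phase, came out 1.1 kcal/mol too large, which counts as a hit.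

With both barriers in hand, the shift away from the group path is favoured over the shift onto the substituted carbon path, of the paths computed. In the calculation, the barrier in electronic energy above the reactant at its lowest located minimum at ωB97M-V/def2-TZVP//B3LYP-D3(BJ)/def2-SVP in the gas phase of the shift onto the substituted carbon path lies 1.9 kcal/mol above that of the shift away from the group path.

The two paths end in different isomers, `CC1=C(c2ccccc2)C=C[C@H]1C=O` and `CC1=CC=C[C@@]1(C=O)c1ccccc1`. How far does each lie from the reactant? The reaction energy in electronic energy between the reactant and the product, each at its lowest located minimum at ωB97M-V/def2-TZVP//B3LYP-D3(BJ)/def2-SVP in the gas phase on the shift onto the substituted carbon path, 3.9 kcal/mol, is higher than that on the shift away from the group path, 0.2 kcal/mol.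

Next come the transition states themselves. Bond orders are Wiberg bond orders in the IAO basis and charges are IAO charges, at B3LYP-D3(BJ)/def2-SVP. Where does each saddle point stand between reactant and product? The transition state is central in both paths. The two paths are about the same in the mean share of their change in bond order that the two forming and breaking bonds have made, the charge on C1 and the charge on C8, all at the transition state.

Do the forming and breaking bonds of the shift away from the group keep pace? C1-C8 and C1-C3 are about equally far along at the transition state of the shift away from the group path. How even is the change across each path? The synchronicity at the transition state of the shift onto the substituted carbon path, 0.89, is smaller than that at the transition state of the shift away from the group path, 0.97.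

What charge stands on the receiving carbon? The calculation has a charge of -0.15 e on C3 at the transition state of the shift away from the group path beside a charge of -0.01 e on C6 at the transition state of the shift onto the substituted carbon path.

For the method that supplied the geometries, the barrier in electronic energy above the reactant at its lowest located minimum at B3LYP-D3(BJ)/def2-SVP in the gas phase on the shift away from the group path, 15.2 kcal/mol, is lower than that on the shift onto the substituted carbon path, 17.1 kcal/mol.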